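Take the step as drawn, and look first at the groups on its reacting atoms: `CC(=O)OC[C:5]1=[CH:3][C@H:6](C)[O:8]1>>CC(=O)OC[C:5](/[CH:3]=[CH:6]/C)=[O:8]`. The step drawn here, read from left to right, is a four-electron ring opening of a 2H-oxete. What do you find on the reactant's ring? It has four members, three carbons and one oxygen. C5 carries a methylene group that leads to an acetate ester, and a double bond joins it to C3, which bears one hydrogen. C6 is a stereocentre with a methyl group and a hydrogen, bonded to C3 and to O8, and O8 is bonded to C5 as well. Which bond breaks? O8-C6 breaks, and the ring opens. What happens to the other bonds? O8-C5 rises to a double bond, C3-C6 rises to a double bond, and C5-C3 drops to a single bond. The product is an open-chain ketone, with C5 as its carbonyl carbon, joined to the methylene group and to C3, and you see its C3-C6 double bond drawn trans. C6 is no longer a stereocentre. Every structure stays as optimised in the gas phase; a solvent model changes the energy alone; barriers are heights above the reactant at its lowest located minimum; every barrier here is an electronic energy at B3LYP-D3(BJ)/def2-SVP. In the gas phase this step's barrier is 22.2 kcal/mol; in a conductor-like polarizable continuum model of toluene it is 21.5 kcal/mol, a shift of -0.7 kcal/mol with the change of medium. Looking at all 318 counted steps of this class, the shifts centre on a median of -0.9 kcal/mol, with eight of ten inside -1.3 kcal/mol to -0.4 kcal/mol; this step is one of the counted; it lies within that span. As for a further step of this class, the estimate of the barrier in the conductor-like model of toluene is the value in the gas phase less 0.9 kcal/mol, the margin being 0.5 kcal/mol, the span's greatest distance from the median; the margin takes up the spread of the shift: how near a continuum model comes to a real solvent is another matter; the margin of this class is larger than half of its median shift (0.5 kcal/mol against 0.9 kcal/mol): in eight of ten counted steps the barrier shifts the same way, by -1.3 kcal/mol at one end and -0.4 kcal/mol at the other. Taking this step as the case, 22.2 kcal/mol less 0.9 kcal/mol is 21.3 kcal/mol; in the conductor-like model of toluene the calculation finds 21.5 kcal/mol; the gap, 0.2 kcal/mol, lies inside the margin; had nothing been taken off, 0.7 kcal/mol would lie between the two.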